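Five atoms make up the ring in which the bonds change in `[N-:7]=[N+:9]=[O:3].C1CC[C:4](C2CC2)=[CH:1]C1>>C1CC[C@:4]2(C3CC3)[N:7]=[N:9][O:3][C@@H:1]2C1`: O3, N9 and N7 of the three-atom reactant, and C1 and C4 of the alkene. The three-atom chain runs from N7, which carries the negative formal charge, through N9, which carries the positive one, to O3. In the alkene, C1 and C4 share the double bond of a six-membered carbon ring. C1 carries one hydrogen, and C4 carries a three-membered carbon ring as its substituent. Two bonds must form: O3-C1 joins the oxygen end of the chain to the hydrogen-bearing alkene carbon, and N7-C4 joins the nitrogen end to the substituted alkene carbon. In the same step, C1-C4 drops to a single bond and O3-N9 drops to a single bond. The product `C1CC[C@:4]2(C3CC3)[N:7]=[N:9][O:3][C@@H:1]2C1` holds a new five-membered ring fused to the six-membered one, with C1 and C4 as the two fusion atoms.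

As drawn, from left to right, this step is a 1,3-dipolar cycloaddition of nitrous oxide to an alkene.

Three questions stand open. How high is the saddle point of this step? Does one number describe that height when the same structures are evaluated at other levels? And where does the step lead in energy?

For the energies in this account, the level is ωB97M-V/def2-TZVP//B3LYP-D3(BJ)/def2-SVP in the gas phase, the energies are given in electronic energy and a barrier is counted from the separated molecules, unless something else is named. The saddle point of the step carries a barrier of 29.8 kcal/mol at ωB97M-V/def2-TZVP//B3LYP-D3(BJ)/def2-SVP in the gas phase, in electronic energy, above the separated molecules. That figure is one quotation of the barrier among several, all of them correct for the same saddle point. The structures stay the same in the comparison that comes next, and the energy evaluation changes. One set of structures, the saddle point and the minima on both sides as optimised at B3LYP-D3(BJ)/def2-SVP, gives a barrier in electronic energy above the separated molecules in the gas phase of 24.3 kcal/mol at B3LYP-D3(BJ)/def2-SVP, 28.8 kcal/mol at M06-2X/6-311+G(d,p), 28.1 kcal/mol at PBE0-D3(BJ)/def2-TZVP, 29.1 kcal/mol at ωB97X-D/6-311+G(d,p) and 29.8 kcal/mol at ωB97M-V/def2-TZVP. The structures come from the first level in that list, which makes it the reference for the shifts. Set against B3LYP-D3(BJ)/def2-SVP, M06-2X/6-311+G(d,p)//B3LYP-D3(BJ)/def2-SVP raises the barrier, counted from the separated molecules, by 4.5 kcal/mol; both barriers are in electronic energy in the gas phase. The second comparison uses the same reference: set against B3LYP-D3(BJ)/def2-SVP, PBE0-D3(BJ)/def2-TZVP//B3LYP-D3(BJ)/def2-SVP raises the barrier, counted from the separated molecules, by 3.8 kcal/mol; both barriers are in electronic energy in the gas phase. In the third, set against B3LYP-D3(BJ)/def2-SVP, ωB97X-D/6-311+G(d,p)//B3LYP-D3(BJ)/def2-SVP raises the barrier, counted from the separated molecules, by 4.8 kcal/mol; both barriers are in electronic energy in the gas phase.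

The remaining question concerns the end of the path, the fused ring system drawn on the right of the reaction. The step has a -2.0 kcal/mol reaction energy at B3LYP-D3(BJ)/def2-SVP in the gas phase, in electronic energy, between the minima at the two ends of the path. The step shows a -8.7 kcal/mol reaction energy at ωB97M-V/def2-TZVP//B3LYP-D3(BJ)/def2-SVP in the gas phase, in electronic energy, between the minima at the two ends of the path.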